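The forecaster thought of one question on seeing the structures: which atom would attack which carbon? The structures are `CC(=O)C[S:5]C.Fc1ccc([CH2:8][Br:9])cc1>>CC(=O)C[S@+:5](C)[CH2:8]c1ccc(F)cc1.[Br-:9]`. As drawn, from left to right, this step is a bimolecular alkylation of a sulfide by an alkyl halide to a sulfonium salt. Partner A is `C[S:5]CC(C)=O`, which bears S5, and partner B is `Fc1ccc([CH2:8][Br:9])cc1`, which bears C8 and Br9. In partner A, S5 carries a methyl group on one side and a methylene on the other, and that methylene leads on to a ketone. In partner B, C8 is a methylene on a benzene ring, with Br9 on C8 and a fluorine on the ring carbon opposite. The step forms S5-C8 and breaks C8-Br9.

The forecaster pictured the sulfur reaching C8 from the side opposite Br9. It reasoned that the ketone would pull electron density from the sulfur through the methylene. That should make the sulfur a somewhat poorer attacker and should raise the barrier by a small amount. The forecaster expected the benzene ring to ease the barrier against that of a simple primary bromide. The fluorine was expected to leave the reactivity at C8 nearly unchanged. Bromide should be a good leaving group in a polar medium. The forecaster weighed these effects and guessed a single figure for the barrier.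

For the geometry, the forecaster pictured C8-Br9 stretched beyond its normal length and S5-C8 still long against its final value. It guessed one distance for each. The forecaster argued that developing charge separation would put the transition state a little past the midpoint. It thought the benzene ring would keep the transition state from being very late. The forecaster concluded that the transition state would be central, with both partial bonds similarly extended.

Now the calculation, beginning with the orbitals of the two separate molecules. It places the HOMO of partner A at -6.5 eV at B3LYP-D3(BJ)/ma-def2-SVP (with p functions on hydrogen) and the LUMO of partner B at -1.5 eV at B3LYP-D3(BJ)/ma-def2-SVP (with p functions on hydrogen). The gap from the HOMO of partner A to the LUMO of partner B at B3LYP-D3(BJ)/ma-def2-SVP (with p functions on hydrogen), 4.9 eV, is smaller than the gap from the HOMO of partner B to the LUMO of partner A at B3LYP-D3(BJ)/ma-def2-SVP (with p functions on hydrogen), 5.8 eV.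

The next question is what the saddle point looks like. It has a single imaginary frequency of 209i cm-1. Of the stretching of the two forming and breaking bonds in the imaginary mode, S5-C8 makes up 54%, and of the stretching of the two forming and breaking bonds in the imaginary mode, C8-Br9 makes up 46%. The path has a single stage.

How long are the two bonds there? The path sets out from C8-Br9 at 2.02 Å at the reactant end of the path, and the optimised saddle point has C8-Br9 at 2.73 Å at the transition state. The forecast of 2.45 Å for C8-Br9 was 0.28 Å too short. On the sulfur side, the path runs to S5-C8 at 1.86 Å at the product end of the path, and the saddle point has S5-C8 at 2.60 Å at the transition state. The forecast of 2.40 Å for S5-C8 was 0.20 Å too short.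

Next is the height of the climb, and here energies are given in electronic energy at ωB97M-V/def2-TZVP//B3LYP-D3(BJ)/ma-def2-SVP (with p functions on hydrogen) in a conductor-like polarizable continuum model of acetonitrile, unless something else is named, and a barrier is counted from the separated molecules; the geometries were optimised in that medium too. How much does the surrounding medium matter to that climb? Going from the gas phase to a conductor-like polarizable continuum model of acetonitrile at B3LYP-D3(BJ)/ma-def2-SVP (with p functions on hydrogen), both on the geometries optimised in a conductor-like polarizable continuum model of acetonitrile, in electronic energy, lowers the barrier, counted from the separated molecules, by 12.8 kcal/mol. Going from the gas phase to a conductor-like polarizable continuum model of dichloromethane at B3LYP-D3(BJ)/ma-def2-SVP (with p functions on hydrogen), both on the geometries optimised in a conductor-like polarizable continuum model of acetonitrile, in electronic energy, lowers the barrier, counted from the separated molecules, by 11.2 kcal/mol. Going from the gas phase to a conductor-like polarizable continuum model of water at B3LYP-D3(BJ)/ma-def2-SVP (with p functions on hydrogen), both on the geometries optimised in a conductor-like polarizable continuum model of acetonitrile, in electronic energy, lowers the barrier, counted from the separated molecules, by 13.1 kcal/mol. Then comes the barrier itself, on one set of structures. On the geometries optimised at B3LYP-D3(BJ)/ma-def2-SVP (with p functions on hydrogen), the saddle point's and those of the minima on both sides, the barrier in electronic energy above the separated molecules in a conductor-like polarizable continuum model of acetonitrile comes to 4.8 kcal/mol at B3LYP-D3(BJ)/ma-def2-SVP (with p functions on hydrogen), 6.0 kcal/mol at B3LYP-D3(BJ)/def2-TZVP, 14.6 kcal/mol at M06-2X/def2-TZVP, 10.4 kcal/mol at PBE0-D3(BJ)/def2-TZVP and 14.1 kcal/mol at ωB97M-V/def2-TZVP. The blind forecast of 22.0 kcal/mol for the barrier in electronic energy above the separated molecules at ωB97M-V/def2-TZVP//B3LYP-D3(BJ)/ma-def2-SVP (with p functions on hydrogen) in a conductor-like polarizable continuum model of acetonitrile was 7.9 kcal/mol too high.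

What remains is the look of the transition state. To follow the electrons and the bonds, note that the bond orders are of Wiberg's kind, in the IAO basis and the charges are IAO charges, at B3LYP-D3(BJ)/ma-def2-SVP (with p functions on hydrogen). The charges begin with a charge of 0.08 e on S5 at the reactant end of the path, set beside a charge of 0.28 e on S5 at the transition state. For the departing atom the pair is a charge of -0.16 e on Br9 at the reactant end of the path and a charge of -0.74 e on Br9 at the transition state. Between the two molecules, partner A has given up 0.28 e of charge at the transition state, and partner B has taken up 0.28 e of charge at the transition state. The saddle point carries S5-C8 with a bond order of 0.30 at the transition state and C8-Br9 with a bond order of 0.30. S5-C8 has covered 33% of the way to its product bond order, and C8-Br9 has covered 68% of the way to its product bond order. The two forming and breaking bonds have made 51% of their change in bond order on average. The blind forecast that the transition state would be central holds: this is a central transition state.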